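Every bond stays in place through this step, and the start and the end share one drawing: `C(F)(F)(F)c1cc(ccc1Cl)Oc1c(F)cc(COc2c[c:6]([N:4]3[CH2:7][CH2:3][C:2]([F:8])([F:1])[CH2:9][CH2:10]3)[n:5](C)c(=O)n2)cc1F`. What happens here is a piperidine ring passing out of its chair. The moving atoms are the ring carbons C7, C3, C2, C9 and C10, together with the ring nitrogen N4. C2 carries the fluorines F1 and F8 and faces N4 across the ring, while N4 is bonded to C6 of a heteroaromatic ring that holds the methylated nitrogen N5. OrbMol v2 (a neural network potential) provided coordinates and energies. The ring begins as a chair and ends as a twist-boat. The chair is the one in which F8 on C2 is equatorial and F1 on C2 is axial. A chair with an axial group need not be the lower of the ring's two chairs.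

The forecaster began from the familiar cost of taking a cyclohexane chair to a twist-boat, then looked for what this ring changes. The ring nitrogen came first: its bonds to C7 and C10 were judged shorter than carbon-carbon bonds and softer to torsion, which pointed to a slightly lower barrier. The fluorines on C2 came next, with the axial F1 seen as making only mild contacts with the axial hydrogens on C7 and C10, contacts that the twist-boat relieves. Against that, eclipsing of the carbon-fluorine bonds with neighbouring bonds at C3 and C9 was counted as a little extra cost, and the shifting dipole of the pair as a minor effect in either direction. The heteroaromatic ring came last, its methylated N5 leaving N4 judged twisted and somewhat pyramidal, with only partial conjugation. That crowding was thought to strain the chair a little, while a flattened nitrogen would ease the passage through the transition state. The forecaster therefore settled on a barrier a little below the cyclohexane value and a twist-boat a little less unfavourable.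

The potential mimics ωB97M-V in def2-TZVPD. Now the results. Energies are gas-phase electronic energy, measured from the starting minimum. The ring crosses a 10.7 kcal/mol barrier on leaving the chair. The barrier is that of a single starting conformer. On the barrier the forecaster said 9.5 kcal/mol, which is 1.2 kcal/mol too low. The end lies 6.3 kcal/mol above the start. The guess for the end minus the start, 4.8 kcal/mol, turned out 1.5 kcal/mol too low. The twist-boat holds the ring behind a return barrier of 4.4 kcal/mol. In the chair the ring's puckering amplitude is 0.54 Å, at the saddle point 0.57 Å, in the twist-boat 0.76 Å. The angle sum at N4 reads 350° at the saddle point, against about 350° in the chair and about 345° in the twist-boat. At the saddle point the twist about C6-N4 (zero when flat) comes to about 15°. This is the first leg of a ring inversion; the way on to the other chair was not computed.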